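A: Read the reactant `N[C:2](C[CH:8]=[CH2:3])=[C:4](O)[OH:1]` as drawn. C2 bears an amino group and a methylene group, and it is doubly bonded to C4. C4 bears two hydroxyl groups, one of them O1 with H1. The methylene group ties C2 to C8, and C8 is doubly bonded to the terminal carbon C3.

B: And the product `N[C:2]1([C:4](O)=[O:1])C[CH:8]1[CH3:3]`?

A: A three-membered ring made of C2, the methylene carbon and C8. C3 has become a methyl group on C8, and C4 is the carbon of a carboxylic acid group on C2.

B: Then which bonds change between the two drawings?

A: O1-H1 breaks. C3-H1 forms. C2-C8 forms and closes the small ring. C8-C3 drops to a single bond, C4-C2 drops to a single bond, and C4-O1 rises to a double bond. The reacting atoms C2, C4, O1, H1, C3 and C8 form a ring of six atoms at the transition state.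

B: What would one expect from the structures alone?

A: A forecaster who saw no numbers expected a high barrier on two grounds. The forecaster reasoned that closing a three-membered ring should force C2 and C8 to approach at an angle that the tether dislikes. It reasoned also that moving a hydroxyl hydrogen onto an alkene carbon should be costly, because that hydrogen was thought to be tightly bound and C3 was thought to be a poor acceptor. The forecaster thought that the amino group and the second hydroxyl group would help the attack of C2 somewhat.

B: And for the hydrogen at the saddle point?

A: The forecaster expected O1-H1 to be clearly stretched and C3-H1 to remain long. It reasoned that an oxygen-hydrogen bond should lose its order quickly on stretching, so it expected the breaking bond to be the further advanced of the two.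

B: Now the geometry. How long are the three bonds?

A: The calculation gives 1.20 Å for O1-H1 and 1.57 Å for C3-H1 and 2.04 Å for C2-C8 at the transition state.

B: How do the two hydrogen distances stand against the forecast?

A: On the breaking bond: the forecast of 1.22 Å for O1-H1 came out 0.02 Å too long, which counts as a hit. On the forming bond to hydrogen: the forecast of 1.42 Å for C3-H1 came out 0.15 Å too short, which counts as a hit.

B: Lengths of different bonds are hard to set side by side. Is there a common scale?

A: Yes: bond orders are Wiberg bond orders in the IAO basis and charges are IAO charges, at B3LYP-D3(BJ)/def2-SVP on the data set's geometries. On that scale, O1-H1 has made 40% of its change in bond order at the transition state, and C3-H1 has made 37% of its change in bond order.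

B: What of the comparison between these two?

A: On O1-H1 and C3-H1: the blind forecast that O1-H1 would be further along than C3-H1 at the transition state does not hold: O1-H1 and C3-H1 are about equally far along at the transition state.

B: And the carbon-carbon bond of the small ring?

A: The calculation finds that C2-C8 has made 33% of its change in bond order at the transition state. Set beside the hydrogen transfer, at the transition state, C3-H1 and C2-C8 are about equally far along.

B: What do the three bonds that only change their order show?

A: The saddle point has C8-C3 with a bond order of 1.47 at the transition state, C4-C2 with a bond order of 1.38 and C4-O1 with a bond order of 1.26.

B: Where does charge sit around the moving hydrogen?

A: The calculation puts 0.24 e on H1, between -0.47 e on O1 and -0.43 e on C3.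

B: Which side does the saddle point look like?

A: Over the whole step, on average the three forming and breaking bonds stand at 37% of their change in bond order. By the calculation, the transition state is early.

B: Then the energies. What is the convention?

A: For all that comes next, the level is B3LYP-D3/TZVP in the gas phase and the energies are given in electronic energy, unless something else is named; a barrier is counted from the reactant as the data set optimised it on its own. The RGD1 data set gives the energies, at B3LYP-D3/TZVP; ours, on the set's geometries, are the bond orders and charges, at B3LYP-D3(BJ)/def2-SVP; the set assigned the saddle point to this reaction with a trained classifier, and it reports no path followed from it at a DFT level. The data set lists this step in the opposite direction: the side told here as the reactant is the one that it lists as the product, and the barrier told here is counted from the data set's own energies of the saddle point and of that side.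

B: How high is the barrier?

A: The calculation gives a barrier in electronic energy at B3LYP-D3/TZVP in the gas phase (above the reactant as the data set optimised it on its own) that comes to 46.3 kcal/mol.

B: And against the forecast?

A: On the barrier: the blind forecast of 40.0 kcal/mol for the barrier in electronic energy at B3LYP-D3/TZVP in the gas phase (above the reactant as the data set optimised it on its own) came out 6.3 kcal/mol too low.

B: How do the two sides compare?

A: The calculation gives a reaction energy in electronic energy at B3LYP-D3/TZVP in the gas phase (between the molecules of the two sides, each as the data set optimised it on its own) that comes to -19.0 kcal/mol.

B: And the way back, opening the three-membered ring?

A: For that the calculation gives a reverse barrier in electronic energy at B3LYP-D3/TZVP in the gas phase (above the product as the data set optimised it on its own) that comes to 65.2 kcal/mol.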